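The forecaster could see the structures, the list of bonds that change, the level of theory and the medium, and it could see no number of the calculation: no energy, no length, no bond order.

The reaction as drawn is `[H]/N=[C:3]1\[N:6]=[C:1](C)C[CH:2]1C>>C[C:1]1([N:6]=[C:3]=N)C[CH:2]1C`.

What does the drawing say? The reactant is a five-membered ring made of C3, N6, C1, a methylene and C2. C3 carries an exocyclic imine, C1 carries a methyl group and a double bond to N6, and C2 carries the other methyl group. In the product, C2-C1 forms and C2-C3 breaks. C3-N6 rises to a double bond, and C1-N6 drops to a single bond. The new ring is three-membered, made of C1, the methylene and C2, and C1 now bears a carbodiimide group through N6.

What should such a change cost? The forecaster reasoned that C2 would have to shift across the amidine unit from C3 to C1. It judged that such an alkyl shift would have no low-lying orbital pathway. The forecaster pictured C2 bridging C3 and C1 at the transition state, with weak, delocalized bonding to both. It thought that neither methyl group would alter the basic cost of this. The forecaster inferred a figure for the barrier from this picture of the shift.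

How long should the two bonds be at the saddle point? The forecaster expected both C2-C1 and C2-C3 to be stretched, with the forming C2-C1 the shorter of the two. It assumed a length for each from the same picture of C2 between two centres.

Where on the path should the saddle point lie? The forecaster argued that the carbodiimide would not repay the cost of the three-membered ring. It concluded that the step should be uphill. It reasoned that an uphill step should push the transition state toward the product side. The forecaster concluded that the transition state would be late.

Now the calculation, and first the energy. Barriers are counted from the minimum at the reactant end of the path; unless something else is named they are given in electronic energy, in the gas phase, at B3LYP-D3(BJ)/def2-SVP. The path runs in one stage. Between the two ends of the path the calculation places a reaction energy in electronic energy between the minima at the two ends of the path at B3LYP-D3(BJ)/def2-SVP in the gas phase that comes to 28.6 kcal/mol. The climb to the saddle point comes out as an 86.1 kcal/mol barrier in electronic energy above the minimum at the reactant end of the path at B3LYP-D3(BJ)/def2-SVP in the gas phase. The blind forecast of 50.0 kcal/mol for the barrier in electronic energy above the minimum at the reactant end of the path at B3LYP-D3(BJ)/def2-SVP in the gas phase lies 36.1 kcal/mol under the calculated value.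

What about the two distances? The bond that breaks opens the path with a C2-C3 distance of 1.53 Å at the reactant end of the path and reaches a C2-C3 distance of 1.98 Å at the transition state. The forecast of 2.30 Å for C2-C3 is 0.32 Å longer than the calculated value. The bond that forms closes the path with a C2-C1 distance of 1.52 Å at the product end of the path, and the optimised saddle point has a C2-C1 distance of 1.88 Å at the transition state. The forecast of 2.15 Å for C2-C1 is 0.27 Å longer than the calculated value. Set side by side, C2-C1 at the transition state, 1.88 Å, is shorter than C2-C3, 1.98 Å.

What happens to the charge on the three carbons involved? By bond order is meant the Wiberg bond order in the IAO basis, by charge the IAO charge. The carbon that changes partners shows a charge of -0.12 e on C2 at the reactant end of the path and a charge of -0.16 e on C2 at the transition state. The carbon it leaves shows a charge of 0.25 e on C3 at the reactant end of the path and a charge of 0.31 e on C3 at the transition state. The carbon it joins shows a charge of 0.21 e on C1 at the reactant end of the path and a charge of 0.29 e on C1 at the transition state.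

How far have the four bonds come at the saddle point? Around C2 the optimised structure has a bond order of 0.45 for C2-C1 and a bond order of 0.41 for C2-C3. Around N6 the same structure has a bond order of 1.49 for C3-N6 and a bond order of 1.12 for C1-N6. C2-C1 has covered 48% of the way to its product bond order. C2-C3 has covered 58% of the way to its product bond order. On average the two forming and breaking bonds stand at 53% of their change in bond order, with a synchronicity of 0.90 at the transition state. The blind forecast that the transition state would be late does not hold: the saddle point is central.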